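The groups on the reacting atoms can be read from the drawing of the step, `O=[N+]([O-])c1cccc([C:1]#[N+:7][S-:4])c1.CS[CH:2]=[CH2:9]>>CS[C@H:2]1[C:1](c2cccc([N+](=O)[O-])c2)=[N:7][S:4][CH2:9]1`. C1 carries an aryl ring with a nitro group and is joined through N7 to the terminal sulfur S4. C2 carries a methylthio group, and its neighbour C9 is a methylene end with no substituent. C1-C2 forms, S4-C9 forms, C1-N7 drops from a triple to a double bond, and C2-C9 drops to a single bond. The drawn product holds a five-membered ring.

As drawn, from left to right, this step is a 1,3-dipolar cycloaddition of a nitrile sulfide to an alkene.

The forecaster reasoned that a weakly bound, high-energy dipole with a soft sulfur end should react readily. It reasoned that the methylthio group on C2 would raise the highest occupied orbital of the alkene and that the nitrophenyl group on C1 would lower the unoccupied orbital of the dipole. The small orbital gap should then ease the climb further. The forecaster also reasoned that the pi bonds of a fragile dipole and of the alkene would be traded for two sigma bonds, and that the new ring would keep a conjugated carbon-nitrogen double bond. It expected a strongly downhill step on those terms.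

For the numbers, what follows is electronic energy at ωB97M-V/def2-TZVP on geometries from B3LYP-D3(BJ)/def2-SVP in the gas phase wherever nothing else is named, with each barrier counted from the separated molecules. The calculation puts the saddle point at a barrier of 10.1 kcal/mol in electronic energy above the separated molecules at ωB97M-V/def2-TZVP//B3LYP-D3(BJ)/def2-SVP in the gas phase. The blind forecast of 11.0 kcal/mol for the barrier in electronic energy above the separated molecules at ωB97M-V/def2-TZVP//B3LYP-D3(BJ)/def2-SVP in the gas phase was 0.9 kcal/mol too high, which counts as a hit.

Zero-point energy is the first correction to consider, and going from electronic energy to electronic energy with zero-point energy at B3LYP-D3(BJ)/def2-SVP in the gas phase moves the barrier, counted from the separated molecules, by 0.8 kcal/mol, which counts as about the same. The corrected figure is a barrier of 11.0 kcal/mol in electronic energy with zero-point energy above the separated molecules at ωB97M-V/def2-TZVP//B3LYP-D3(BJ)/def2-SVP in the gas phase. The enthalpy of activation is the enthalpy difference between the saddle point and the starting molecules, which adds zero-point and thermal energy to the electronic energy. This kind of energy gives a barrier of 10.6 kcal/mol in enthalpy above the separated molecules at ωB97M-V/def2-TZVP//B3LYP-D3(BJ)/def2-SVP in the gas phase. The step to free energy brings a barrier of 23.9 kcal/mol in free energy (harmonic, 1 atm) above the separated molecules at ωB97M-V/def2-TZVP//B3LYP-D3(BJ)/def2-SVP in the gas phase. The treatment of the low modes gives a barrier of 24.7 kcal/mol in free energy (low modes after Grimme, 1 atm) above the separated molecules at ωB97M-V/def2-TZVP//B3LYP-D3(BJ)/def2-SVP in the gas phase. A change of standard state yields a barrier of 22.0 kcal/mol in free energy (harmonic, 1 M) above the separated molecules at ωB97M-V/def2-TZVP//B3LYP-D3(BJ)/def2-SVP in the gas phase. With the low modes treated in the same way, that standard state yields a barrier of 22.8 kcal/mol in free energy (low modes after Grimme, 1 M) above the separated molecules at ωB97M-V/def2-TZVP//B3LYP-D3(BJ)/def2-SVP in the gas phase.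

All of these figures start from the separated molecules. The two partners also form a complex at the reactant end of the path, and that minimum is a second place to start the count. Counted from the complex of the two partners the barrier in electronic energy at B3LYP-D3(BJ)/def2-SVP in the gas phase is 9.8 kcal/mol higher than counted from the separated molecules. One caution: in a basis of this size each partner borrows the other's basis functions once the two are close, which lowers the complex and the transition state by a few kcal/mol against the separated molecules (basis-set superposition). From this minimum the saddle point stands at a barrier of 17.6 kcal/mol in electronic energy above the complex of the two partners at ωB97M-V/def2-TZVP//B3LYP-D3(BJ)/def2-SVP in the gas phase. The corresponding free-energy count gives a barrier of 19.1 kcal/mol in free energy (low modes after Grimme, 1 atm) above the complex of the two partners at ωB97M-V/def2-TZVP//B3LYP-D3(BJ)/def2-SVP in the gas phase.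

The path ends with a reaction energy in electronic energy between the minima at the two ends of the path at ωB97M-V/def2-TZVP//B3LYP-D3(BJ)/def2-SVP in the gas phase that comes to -45.7 kcal/mol. The same minima show a reaction energy in electronic energy between the minima at the two ends of the path at B3LYP-D3(BJ)/def2-SVP in the gas phase that comes to -36.5 kcal/mol. The separated molecules yield a reaction energy in electronic energy between the separate, relaxed molecules of the two sides at ωB97M-V/def2-TZVP//B3LYP-D3(BJ)/def2-SVP in the gas phase that comes to -53.6 kcal/mol. The blind forecast of -48.0 kcal/mol for the reaction energy in electronic energy between the separate, relaxed molecules of the two sides at ωB97M-V/def2-TZVP//B3LYP-D3(BJ)/def2-SVP in the gas phase was 5.6 kcal/mol too high.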